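`Br[C:9]([CH:1]=[CH2:6])=[CH2:7].O=C[C:5](Cl)=[CH2:4]`

Bromine sits directly on C9, an inner carbon of the diene `Br[C:9]([CH:1]=[CH2:6])=[CH2:7]`. C9 is joined to the methylene end C7 by a double bond and to C1 by a single bond. C1 carries one hydrogen and is doubly bonded to the second methylene end, C6. In the alkene `O=C[C:5](Cl)=[CH2:4]`, both substituents stand on one carbon: C5 holds a chlorine atom and a formyl group, and its double-bond partner C4 is a plain methylene carbon. The carbonyl carbon of the formyl group is therefore attached directly to a reacting atom, as the bromine and the chlorine are.

The two molecules join at both ends of the diene. C6-C5 forms between one methylene end of the diene and the substituted alkene carbon, and C7-C4 forms between the other methylene end and the unsubstituted alkene carbon. At the transition state the reacting atoms form a ring of six atoms, on the exo path with the diene s-cis. In the same step C1-C9 rises to a double bond, and C6-C1, C9-C7 and C5-C4 each drop to a single bond. The carbonyl group of the formyl substituent is a bystander in this bond list.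

The product `O=C[C@:5]1(Cl)[CH2:6][CH:1]=[C:9](Br)[CH2:7][CH2:4]1` is a cyclohexene whose six-membered ring runs from C5 through C6, C1, C9, C7 and C4 and back to C5. Its one ring double bond lies between C1 and C9, and bromine remains on C9, now an alkene carbon. C5 is now a ring carbon that keeps the chlorine atom and the formyl group, with a configuration drawn at that centre. C6, C7 and C4 are ring methylene groups. C5 and C9 stand opposite each other, three bonds apart along either side of the ring.

38 reactions that we have computed ourselves make up a card of this reaction's class: each, as drawn, a Diels-Alder reaction, each with a path that joins its two ends; all of them are computed here along the path that puts the dienophile's carbonyl, cyano or nitro group exo (away from the diene's inner carbons) and places the carbon that bears it 1,4 to the diene's substituted carbon on the new ring, and pair a 2-substituted open-chain diene with a 1,1-disubstituted alkene. Energies are electronic energies at ωB97M-V/def2-TZVP//B3LYP-D3(BJ)/def2-SVP in the gas phase; a barrier counts from the separated molecules. From 14.9 kcal/mol to 18.5 kcal/mol run the middle eight tenths of the card's barriers; the median of all is 16.8 kcal/mol. Tried on its own members, each left out in turn, the median of the others misses the calculated barrier by 1.4 kcal/mol on the mean; 82% of these estimates lie within two kcal/mol. For this reaction the estimate, the median of the other members, is 17.0 kcal/mol. Computed for this reaction itself, the barrier is 16.2 kcal/mol. Among the card's barriers this one lies inside the span that holds eight of ten. The estimate came out 0.8 kcal/mol too high, a miss smaller than the card's mean error of 1.4 kcal/mol. At the saddle point, C6-C5 measures 2.51 Å to 2.79 Å in eight of ten of the card's reactions, 2.61 Å by the card's estimate and 2.76 Å in the calculation; C7-C4 measures 1.99 Å to 2.09 Å in eight of ten of the card's reactions, 2.04 Å by the card's estimate and 2.00 Å in the calculation. Judged by how far the bond changes have come, the transition state is early.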